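How far does the barrier of this step differ when I change the level of theory: `CC(C)/[CH:1]=[S+:9]/[O-:2].C[C:6]#[C:5]C(F)F>>CC(C)[C@H:1]1[S:9][O:2][C:5](C(F)F)=[C:6]1C`?

Start with the bonds, before any energy. Two new bonds have to form: C1-C6, from the carbon that carries the isopropyl group to the alkyne carbon that carries the methyl group, and O2-C5, from the oxygen to the alkyne carbon that carries the difluoromethyl group. C1-S9 drops to a single bond, and the triple bond C6-C5 ends up as a double bond. As drawn, S9 carries a positive charge and O2 a negative one; in the product both are neutral. Walk around the product and you pass C1, S9, O2, C5 and C6 and arrive back at C1, so a ring of five atoms has closed. As drawn, from left to right, this step is a 1,3-dipolar cycloaddition of a sulfine (a thiocarbonyl oxide) to an alkyne.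

At the saddle point the reacting atoms form a ring of five atoms. That saddle point and the minima on both sides were optimised at B3LYP-D3(BJ)/def2-SVP in the gas phase. Every other level below is a single point on those geometries. Your question now comes apart into smaller ones. What does the dispersion term do to the barrier? What does another basis set do? What does another functional do?

Unless something else is named, an energy here is an electronic energy at B3LYP-D3(BJ)/def2-SVP in the gas phase, and a barrier is counted from the complex of the two partners.

Begin with the levels built on the functional of the geometry's own level. Set against B3LYP-D3(BJ)/def2-SVP, B3LYP/6-31G(d)//B3LYP-D3(BJ)/def2-SVP raises the barrier, counted from the complex of the two partners, by 2.8 kcal/mol, both in electronic energy in the gas phase (this shift includes the effect of dropping the dispersion correction). Next comes the dispersion term on its own: at B3LYP-D3(BJ)/def2-SVP, in electronic energy, the D3(BJ) dispersion term lowers the barrier, counted from the complex of the two partners, by 3.5 kcal/mol. Now take the other basis set, keeping functional and dispersion term: set against B3LYP-D3(BJ)/def2-SVP, B3LYP-D3(BJ)/def2-TZVP//B3LYP-D3(BJ)/def2-SVP raises the barrier, counted from the complex of the two partners, by 5.5 kcal/mol, both in electronic energy in the gas phase. Then we turn to the other functional, with the basis sets in the same order. Set against B3LYP-D3(BJ)/def2-SVP, PBE0-D3(BJ)/def2-SVP//B3LYP-D3(BJ)/def2-SVP moves the barrier, counted from the complex of the two partners, by 0.8 kcal/mol, which counts as about the same, both in electronic energy in the gas phase. The remaining shift belongs to that functional with the other basis set: set against B3LYP-D3(BJ)/def2-SVP, PBE0-D3(BJ)/def2-TZVP//B3LYP-D3(BJ)/def2-SVP raises the barrier, counted from the complex of the two partners, by 4.3 kcal/mol, both in electronic energy in the gas phase.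

And the barriers themselves, in the same order of levels? On the geometries optimised at B3LYP-D3(BJ)/def2-SVP, the saddle point's and those of the minima on both sides, the barrier in electronic energy above the complex of the two partners in the gas phase comes to 18.0 kcal/mol at B3LYP-D3(BJ)/def2-SVP, 20.8 kcal/mol at B3LYP/6-31G(d), 21.4 kcal/mol at B3LYP/def2-SVP, 23.5 kcal/mol at B3LYP-D3(BJ)/def2-TZVP, 17.1 kcal/mol at PBE0-D3(BJ)/def2-SVP and 22.3 kcal/mol at PBE0-D3(BJ)/def2-TZVP.

Now the reaction energies, for the whole step from one end to the other, again in that order. The series opens with a reaction energy in electronic energy between the minima at the two ends of the path at B3LYP-D3(BJ)/def2-SVP in the gas phase that comes to -58.3 kcal/mol. Next in line stands a reaction energy in electronic energy between the minima at the two ends of the path at B3LYP/6-31G(d)//B3LYP-D3(BJ)/def2-SVP in the gas phase that comes to -52.7 kcal/mol. After it the calculation has a reaction energy in electronic energy between the minima at the two ends of the path at B3LYP/def2-SVP//B3LYP-D3(BJ)/def2-SVP in the gas phase that comes to -54.0 kcal/mol. The other basis set brings a reaction energy in electronic energy between the minima at the two ends of the path at B3LYP-D3(BJ)/def2-TZVP//B3LYP-D3(BJ)/def2-SVP in the gas phase that comes to -40.5 kcal/mol. The other functional enters with a reaction energy in electronic energy between the minima at the two ends of the path at PBE0-D3(BJ)/def2-SVP//B3LYP-D3(BJ)/def2-SVP in the gas phase that comes to -65.8 kcal/mol. The series closes with a reaction energy in electronic energy between the minima at the two ends of the path at PBE0-D3(BJ)/def2-TZVP//B3LYP-D3(BJ)/def2-SVP in the gas phase that comes to -49.4 kcal/mol.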